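Student: How high is the barrier when guanidine adds one of its carbon-nitrogen bonds across propene, and how close did a forecast made from the structures alone come?

Begin with what the forecaster could see, and what not. It saw the two reactants, `N=[C:6](N)[NH2:4]` and `C[CH:3]=[CH2:2]`, and the single product, `[H]/N=[C:6](\N)[C@H:3](C)[CH2:2][NH2:4]`. It was also told which bonds change. It saw no number of the calculation. From the drawings anyone can read the bookkeeping. C3-C6 forms and C2-N4 forms, while C6-N4 breaks. C3-C2 drops to a single bond. The four reacting atoms C2, C3, C6 and N4 make a ring of four at the transition state. C3 carries the methyl group, and C2 is the methylene end of the alkene.

Now the forecaster's reasoning. The forecaster pictured one four-centre exchange in which all the bond changes belong to a single transition state. It reasoned that the orbitals of the breaking sigma bond and of the alkene pi bond could not overlap well at once in a ring of four, so that the barrier should carry an intrinsic cost. The forecaster thought that the other nitrogens on C6 would stabilise positive charge there as N4 departs. It reasoned that N4 should be a fair nucleophile toward C2, and that the methyl group would help C3 take on the new carbon-carbon bond. These effects were expected to reduce the cost without removing it. On the position, the forecaster argued that the exchange of a pi bond and a carbon-nitrogen bond for two sigma bonds would release only some energy, so that the transition state should be central. Both nitrogen bonds were therefore expected to be far from their values in reactant and product.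

Next, the geometry that the calculation gives. The saddle point shows C3-C6 at 2.09 Å and C2-N4 at 1.84 Å and C6-N4 at 1.54 Å at the transition state. For what comes next, by bond order is meant the Wiberg bond order in the IAO basis, by charge the IAO charge, at B3LYP-D3(BJ)/def2-SVP on the data set's geometries. On how far the two bonds to N4 have changed: C2-N4 has made 53% of its change in bond order at the transition state, and C6-N4 has made 25% of its change in bond order. For the carbon-carbon bond, C3-C6 has made 38% of its change in bond order. Over the set, on average the three forming and breaking bonds stand at 39% of their change in bond order. The calculation also gives a C3-C2 bond order of 1.27.

With the geometry in hand, the question of height can be asked. On the convention: barriers are counted from the separate reactants, each as the data set optimised it on its own; unless something else is named they are given in electronic energy, in the gas phase, at B3LYP-D3/TZVP. The RGD1 data set gives the energies, at B3LYP-D3/TZVP; ours, on the set's geometries, are the bond orders and charges, at B3LYP-D3(BJ)/def2-SVP; the set assigned the saddle point to this reaction with a trained classifier, and it reports no path followed from it at a DFT level. The calculation gives a 64.5 kcal/mol barrier in electronic energy at B3LYP-D3/TZVP in the gas phase (above the separate reactants, each as the data set optimised it on its own). Between the two sides it gives a -12.8 kcal/mol reaction energy in electronic energy at B3LYP-D3/TZVP in the gas phase (between the molecules of the two sides, each as the data set optimised it on its own). For the way back it gives a reverse barrier in electronic energy at B3LYP-D3/TZVP in the gas phase (above the product as the data set optimised it on its own) that comes to 77.3 kcal/mol.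

Now the verdicts, item by item. On the height: the blind forecast of 58.0 kcal/mol for the barrier in electronic energy at B3LYP-D3/TZVP in the gas phase (above the separate reactants, each as the data set optimised it on its own) was 6.5 kcal/mol too low. On the look of the transition state: the blind forecast that the transition state would be central does not hold: the saddle point is early. On the new bond to nitrogen: the blind forecast of 2.05 Å for C2-N4 at the transition state was 0.21 Å too long. On the bond that breaks: the forecast of 1.95 Å for C6-N4 was 0.41 Å too long.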